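For the step `c1csc([CH:9]=[CH2:6])n1.O=[N+]([O-])c1ccc([C:2](=[O:4])[O:1][OH:5])cc1>>c1csc([C@@H:9]2[CH2:6][O:5]2)n1.O=[N+]([O-])c1ccc([C:2]([OH:4])=[O:1])cc1`, which bonds are new, which are gone, and what does the calculation say of this step and of a further step of its class?

At the reacting carbons, C9 bears one hydrogen and a thiazole ring, attached through the ring carbon that lies between sulfur and nitrogen, and C6 is a methylene end with two hydrogens. At the reacting oxygen, O5 bears H5 and is bonded to O1. O1 is bonded to C2, the carbonyl carbon, which bears the double-bonded O4 and a benzene ring with a nitro group para to C2.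

As drawn, from left to right, this step is an epoxidation of an alkene by a peracid (the Prilezhaev reaction).

On the left stand the alkene `C=Cc1nccs1`, a thiazole with a vinyl group, and the peracid `O=C(OO)c1ccc([N+](=O)[O-])cc1`, a para-nitro peroxybenzoic acid. On the right stand the epoxide `c1csc([C@@H]2CO2)n1`, a three-membered ring of two carbons and one oxygen, and the carboxylic acid `O=C(O)c1ccc([N+](=O)[O-])cc1`, para-nitrobenzoic acid.

The new ring comes from two new bonds, C6-O5 and C9-O5, and C6-C9 drops to a single bond. O5 leaves its partner O1, as O5-O1 breaks. H5 passes from O5 to O4: O5-H5 breaks and H5-O4 forms. In the acid on the right, O1-C2 rises to a double bond and C2-O4 drops to a single bond. C9 is drawn as a stereocentre in the epoxide, with one configuration given.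

Only the level of the energy changes: the geometries are those of B3LYP-D3(BJ)/def2-SVP; a reaction energy is the difference between the separate, relaxed molecules of the two sides; electronic energies in the gas phase are used throughout. This step's reaction energy reads -46.1 kcal/mol at B3LYP-D3(BJ)/def2-SVP and -43.8 kcal/mol at B3LYP-D3(BJ)/def2-TZVP; the shift is +2.3 kcal/mol. Over 503 counted steps of this class, the shift has its median at +2.8 kcal/mol; +2.3 kcal/mol to +3.4 kcal/mol holds eight of ten; this step, one of those counted, lies at the lower end of that span. On a further step of the class, add 2.8 kcal/mol to the value at B3LYP-D3(BJ)/def2-SVP, and the result estimates its reaction energy at B3LYP-D3(BJ)/def2-TZVP, give or take 0.6 kcal/mol, as far as that span reaches from the median; the margin tells how well the one level can stand in for the other in this class, not how accurate either is. For this step the rule yields -46.1 kcal/mol plus 2.8 kcal/mol, that is -43.3 kcal/mol, against -43.8 kcal/mol at B3LYP-D3(BJ)/def2-TZVP; 0.5 kcal/mol apart, inside the margin.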